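Student: Which bonds have to be made and broken in `C/[N:2]=[N+:4](\C)[N-:7]c1ccc(F)cc1.[CH:9]#[CH:3]>>C[N:2]1[N:4](C)[N:7](c2ccc(F)cc2)[CH:3]=[CH:9]1`?

Tutor: Two bonds have to be made, N2-C9 and N7-C3. The step drawn here, read from left to right, is a 1,3-dipolar cycloaddition of an azimine to an alkyne. On the other side of the ledger, N2-N4 drops to a single bond and the triple bond C9-C3 drops to a double bond. The drawing shows these two bonds surviving with reduced order, and it has no bond that breaks outright.

Now take the molecules one at a time. The azimine is an open chain of three nitrogens, N2, N4 and N7. N2 bears a methyl group, N4 bears a second methyl group and a formal positive charge, and N7 bears a formal negative charge and a fluorophenyl ring, with the fluorine para to N7. Its partner is ethyne, where C9 and C3 each carry one hydrogen. The new bond N2-C9 joins the methyl-bearing end of the chain to one alkyne carbon, and N7-C3 joins the aryl-bearing end to the other. The product is one neutral molecule, a five-membered ring running N2, N4, N7, C3, C9.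

Each reaction energy is taken between the separate, relaxed molecules of the two sides; the comparison is of electronic energies in the gas phase; the geometries come from B3LYP-D3(BJ)/def2-SVP and stay the same at both levels. From B3LYP/def2-SVP to B3LYP-D3(BJ)/def2-SVP this step's reaction energy goes from -49.9 kcal/mol to -56.1 kcal/mol; the shift is -6.2 kcal/mol. For this class (413 counted steps), the median shift is -8.1 kcal/mol, with eight of ten between -9.8 kcal/mol and -6.8 kcal/mol; this step is among those counted and lies over that span. Given a further step of the class, the reaction energy at B3LYP-D3(BJ)/def2-SVP is estimated as the one at B3LYP/def2-SVP less 8.1 kcal/mol, allowing 1.7 kcal/mol, as far as that span reaches from the median; what the margin covers is the shift's spread among the counted steps, not the error of either level. On this step: -49.9 kcal/mol less 8.1 kcal/mol gives -58.0 kcal/mol; at B3LYP-D3(BJ)/def2-SVP the calculation gives -56.1 kcal/mol, a gap of 1.9 kcal/mol, outside the margin.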